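`C/[N:9]=[CH:4]/[O:6][C:7](=O)c1cccc(F)c1`

N9 carries a methyl group and a double bond to C4. C4 bears one hydrogen and O6, and O6 is bonded to C7, the carbonyl carbon of a benzoyl group with a fluorine on its ring. The whole change is `C/[N:9]=[CH:4]/[O:6][C:7](=O)c1cccc(F)c1>>C[N:9]([CH:4]=[O:6])[C:7](=O)c1cccc(F)c1`. N9-C7 forms and O6-C7 breaks, while C4-O6 rises to a double bond and C4-N9 drops to a single bond.

As drawn, from left to right, this step is a Mumm rearrangement.

How high should the barrier be? The forecaster pictured one cyclic transition state spanning N9, C4, O6 and C7, with poor geometry for the attack on C7. It reasoned that this geometry would keep the barrier up. It thought the imine nitrogen would be a moderate nucleophile, helped slightly by its methyl group. The fluorine was thought to ease the step slightly by making C7 more electrophilic. The forecaster assumed that the gas phase would leave a polarised transition state unstabilised.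

What should the whole step release? The forecaster reasoned that the product would gain two amide-like units on N9, against an ester and an imine in the reactant. It expected the two carbonyls to compete for the nitrogen lone pair, which would temper the gain.

Now the saddle point itself. Throughout, energies are given in electronic energy at ωB97M-V/def2-TZVP//B3LYP-D3(BJ)/def2-SVP in the gas phase, unless something else is named, and a barrier is counted from the reactant at its lowest located minimum. The calculation arrives at a barrier of 24.3 kcal/mol in electronic energy above the reactant at its lowest located minimum at ωB97M-V/def2-TZVP//B3LYP-D3(BJ)/def2-SVP in the gas phase. The blind forecast of 33.0 kcal/mol for the barrier in electronic energy above the reactant at its lowest located minimum at ωB97M-V/def2-TZVP//B3LYP-D3(BJ)/def2-SVP in the gas phase lies 8.7 kcal/mol over the calculated value.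

What happens to that barrier as the kind of energy changes? The first correction leaves a barrier of 23.5 kcal/mol in electronic energy with zero-point energy above the reactant at its lowest located minimum at ωB97M-V/def2-TZVP//B3LYP-D3(BJ)/def2-SVP in the gas phase.

The enthalpy of activation is the difference in enthalpy between the saddle point and the reactant, which puts the thermal energy of motion and the pressure-volume term on top of the electronic and zero-point energies. For this step the calculation has a barrier of 23.2 kcal/mol in enthalpy above the reactant at its lowest located minimum at ωB97M-V/def2-TZVP//B3LYP-D3(BJ)/def2-SVP in the gas phase.

Free energy comes next, with a barrier of 24.1 kcal/mol in free energy (harmonic, 1 atm) above the reactant at its lowest located minimum at ωB97M-V/def2-TZVP//B3LYP-D3(BJ)/def2-SVP in the gas phase. A change of standard state brings a barrier of 24.1 kcal/mol in free energy (harmonic, 1 M) above the reactant at its lowest located minimum at ωB97M-V/def2-TZVP//B3LYP-D3(BJ)/def2-SVP in the gas phase. The treatment of the low modes then yields a barrier of 23.9 kcal/mol in free energy (low modes after Grimme, 1 atm) above the reactant at its lowest located minimum at ωB97M-V/def2-TZVP//B3LYP-D3(BJ)/def2-SVP in the gas phase. With both changes in place, the step has a barrier of 23.9 kcal/mol in free energy (low modes after Grimme, 1 M) above the reactant at its lowest located minimum at ωB97M-V/def2-TZVP//B3LYP-D3(BJ)/def2-SVP in the gas phase.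

From where else can the count start? The path has a minimum at its reactant end, and the count from that point gives a barrier of 22.7 kcal/mol in electronic energy above the minimum at the reactant end of the path at ωB97M-V/def2-TZVP//B3LYP-D3(BJ)/def2-SVP in the gas phase.

Where does the step lead?

The path ends with a reaction energy in electronic energy between the minima at the two ends of the path at ωB97M-V/def2-TZVP//B3LYP-D3(BJ)/def2-SVP in the gas phase that comes to -15.3 kcal/mol.

The geometry method has a reaction energy in electronic energy between the minima at the two ends of the path at B3LYP-D3(BJ)/def2-SVP in the gas phase that comes to -17.3 kcal/mol.

The calculation also shows a reaction energy in electronic energy between the separate, relaxed molecules of the two sides at ωB97M-V/def2-TZVP//B3LYP-D3(BJ)/def2-SVP in the gas phase that comes to -17.7 kcal/mol.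

The blind forecast of -14.0 kcal/mol for the reaction energy in electronic energy between the separate, relaxed molecules of the two sides at ωB97M-V/def2-TZVP//B3LYP-D3(BJ)/def2-SVP in the gas phase lies 3.7 kcal/mol over the calculated value.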